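`O=CNC[CH:3]([OH:4])[CH:1]=[O:8]`

Let us walk round the ring of atoms in which everything happens here. Start at C3, go to its hydrogen H3, cross to C1, step to O8, cross to H4, then to O4, and you are back at C3. That makes six atoms, and they form the ring at the transition state.

The molecule you start from is `O=CNC[CH:3]([OH:4])[CH:1]=[O:8]`. C3 carries a hydroxyl group, O4 with H4, and one hydrogen, H3. Its neighbour C1 is the carbon of an aldehyde group, doubly bonded to O8. The formamide end of the chain stays as it is drawn. The product is `O=CNC[C:3](=[O:4])[CH2:1][OH:8]`. Now C3 is the carbonyl carbon and C1 carries the hydroxyl group.

What must happen to the bonds? C3-H3 breaks and C1-H3 forms, so H3 moves from one carbon to the next. O4-H4 breaks and O8-H4 forms, so H4 moves from one oxygen to the other. C3-O4 rises to a double bond, and C1-O8 drops to a single bond. Two hydrogens travel, then, each across its own gap of the ring.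

That leaves you with questions the drawing cannot answer. Do the two hydrogens move at once, or one after the other? Where on the path does the transition state lie? How high is it?

Two conventions come in here. On bonding, the bond orders are of Wiberg's kind, in the IAO basis. On energy, what follows is electronic energy at B3LYP-D3(BJ)/def2-SVP in the gas phase wherever nothing else is named, with each barrier counted from the minimum at the reactant end of the path.

Now follow the path from the reactant end. Keep your eye on the four bonds to hydrogen, the two old ones and the two new ones. In the calculation, at 24% of the stretch of the path in which the bonds change the electronic energy at B3LYP-D3(BJ)/def2-SVP in the gas phase is 24.5 kcal/mol above the minimum at the reactant end of the path, with C1-H3 at 1.61 Å (bond order 0.13), O8-H4 at 1.71 Å (0.11), C3-H3 at 1.21 Å (0.70), O4-H4 at 0.99 Å (0.74).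

What do you look at next? Stay with the same four bonds and ask how each hydrogen stands between its old partner and its new one. Go on to the top of the profile. Where is that? By the computed profile, the transition state comes at 54% of the stretch of the path in which the bonds change. At the top itself, at 54% of the stretch of the path in which the bonds change the electronic energy at B3LYP-D3(BJ)/def2-SVP in the gas phase is 40.9 kcal/mol above the minimum at the reactant end of the path, with C1-H3 at 1.30 Å (bond order 0.51), O8-H4 at 1.50 Å (0.26), C3-H3 at 1.54 Å (0.31), O4-H4 at 1.08 Å (0.59).

Set the carbon pair of numbers beside the oxygen pair and read them for yourself. Which hydrogen has come further at this point? On the breaking side, at the transition state, C3-H3 is further along than O4-H4. On the forming side, at the transition state, O8-H4 is less advanced than C1-H3.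

Does that hold for the path as a whole? Along the path O4-H4 lags behind C3-H3, and along the path O8-H4 lags behind C1-H3. And the two bonds of H4, how do they stand to each other? Along the path O4-H4 and O8-H4 change together. Does the lag of H4 divide the path into parts? As computed, the path has a single stage.

Now the height. The optimised saddle point stands for a barrier of 40.9 kcal/mol in electronic energy above the minimum at the reactant end of the path at B3LYP-D3(BJ)/def2-SVP in the gas phase. A single-point energy on the same geometries yields a barrier of 43.0 kcal/mol in electronic energy above the minimum at the reactant end of the path at ωB97M-V/def2-TZVP//B3LYP-D3(BJ)/def2-SVP in the gas phase.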